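Read off the drawing, the step is `C#[C:2][CH2:6][CH2:7][C:4](=O)CO>>C#[C:2][C:4](=O)CO.[CH2:6]=[CH2:7]`. In the reactant, `C#[C:2][CH2:6][CH2:7][C:4](=O)CO`, C2 is the inner carbon of a terminal alkyne. C4 is a ketone carbon, and beside its oxygen it bears a hydroxymethyl group. Between these two carbons stand C6 and C7, a pair of methylene groups. What is called its class here: steps of two public data sets, computed anew, whose bonds form, break and change in order between the same elements and in the same pattern as this one's.

What does each reacting atom hold at the start? C2 has a triple bond to the terminal alkyne carbon and a single bond to C6. C6 and C7 each bear two hydrogens, and a single bond links them. C7 has a single bond to C4. One molecule enters the step, and it has no ring as drawn.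

Which bonds are lost? Two of them: C6-C2 breaks, and C7-C4 breaks in the same step. These are the two single bonds that tie the methylene pair to the rest of the chain. The hydroxyl group, the ketone oxygen and the alkyne's triple bond stand outside the list of changes, and no hydrogen changes its place.

Which bonds are new? C4-C2 forms, and C7-C6 rises to a double bond. Two molecules come out of the step. One is `C#[C:2][C:4](=O)CO`, in which the alkyne carbon C2 stands directly on the ketone carbon C4. The other is ethene, `C=C`.

What shape do the reacting atoms take between these two ends? At the saddle point, C2, C6, C7 and C4 form a ring of four atoms.

Geometries from B3LYP-D3(BJ)/def2-SVP; on them electronic energies in the gas phase, barriers from the minimum at the reactant end of the path.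

At B3LYP/def2-SVP this step's barrier is 82.7 kcal/mol, at B3LYP-D3(BJ)/def2-SVP 82.0 kcal/mol: a move by -0.7 kcal/mol. Eight of ten of the 413 steps of its class computed alike show a move between -1.3 kcal/mol and +0.1 kcal/mol, with a median of -0.5 kcal/mol: this step lies inside that span. A small median move, -0.5 kcal/mol: what counts on a next step of this class computed alike is the allowance, 0.8 kcal/mol around the barrier at B3LYP/def2-SVP with the median added: it held in eight of ten or more of these steps. On this step itself 82.7 kcal/mol with the median added gives 82.2 kcal/mol, 0.2 kcal/mol from the 82.0 kcal/mol at B3LYP-D3(BJ)/def2-SVP: within that allowance; without the median added the miss is 0.7 kcal/mol; this step is one of the 413 steps counted.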